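`COc1ccc([C:9](=[O:3])[CH2:5][B:2](C)C)cc1`

B2-O3 and B2-C5: which of these two bonds has to be made, and which has to be broken, in `COc1ccc([C:9](=[O:3])[CH2:5][B:2](C)C)cc1>>COc1ccc([C:9]([O:3][B:2](C)C)=[CH2:5])cc1`?

The step drawn here, read from left to right, is a 1,3-shift of boron from carbon to oxygen in an alpha-boryl ketone.

What is the molecule on the left? It is `COc1ccc([C:9](=[O:3])[CH2:5][B:2](C)C)cc1`, a ketone. The carbonyl carbon C9 holds O3 by a double bond and has two further partners: a benzene ring, which bears a methoxy group para to C9, and the methylene carbon C5. C5 links C9 to B2. The three partners of B2 are C5 and two methyl groups.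

And the molecule on the right? It is `[CH2:5]=[C:9]([O:3][B:2](C)C)c1ccc(OC)cc1`, an alkene. C9 holds C5 by a double bond and O3 by a single bond, and C5 is a methylene end. O3 links C9 to B2, whose three partners are O3 and two methyl groups.

Which bonds are new and which are gone? B2-O3 is the new bond, and B2-C5 is lost. B2 passes from C5 to O3, the oxygen of the carbonyl group on the left.

What happens along the carbon-carbon-oxygen chain? C5-C9 rises to a double bond. C9-O3 drops to a single bond.

A reaction energy is the difference between the reactant and the product, each at its lowest located minimum; the geometries come from B3LYP-D3(BJ)/def2-SVP and stay the same at both levels; the energies are electronic, in the gas phase.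

The reaction energy of this step is -17.5 kcal/mol at M06-2X/def2-TZVP, -14.8 kcal/mol at ωB97M-V/def2-TZVP; that is a shift of +2.7 kcal/mol.

For this class (68 counted steps), the median shift is +2.8 kcal/mol, with eight of ten between +2.5 kcal/mol and +3.6 kcal/mol; among those counted, this step lies inside that span.

With a further step of this class in hand, the reaction energy at ωB97M-V/def2-TZVP is estimated as the one at M06-2X/def2-TZVP plus 2.8 kcal/mol; the margin is 0.8 kcal/mol, as far as that span reaches from the median; what the margin covers is the shift's spread among the counted steps, not the error of either level.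

On this step: -17.5 kcal/mol plus 2.8 kcal/mol gives -14.7 kcal/mol; at ωB97M-V/def2-TZVP the calculation gives -14.8 kcal/mol, 0.1 kcal/mol away, inside the margin.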